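How high is the barrier of this step, and how far does that number shift from one level of theory to another?

Begin with the ring in which the bonds change, six atoms at the saddle point of the reaction `N#[C:7][CH:8]=[C:3]=[CH2:4].O[NH2:5]>>[CH3:4][C:3]#[CH:8].N#[C:7][NH:5]O`. Going round it, you pass H5, N5, C7, C8, C3 and C4, and then return to H5.

Now read the structures. On the left, a cyano group stands on C8, and C8, C3 and C4 form a chain joined by two double bonds. The partner has H5 on N5, and N5 also bears a hydroxyl group. On the right, the cyano group stands on N5 and the former H5 stands on C4. So two bonds form, C4-H5 and N5-C7, and two break, H5-N5 and C8-C7. C4-C3 drops to a single bond, and C3-C8 becomes the triple bond of the product.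

The saddle point and the minima on both sides were optimised at B3LYP-D3(BJ)/def2-SVP. Every other level here is a single point on those geometries. That leaves some open questions. How far does each other level shift the barrier, and in which direction? How high does the barrier stand at each level? And what becomes of the energy between the two sides of the equation?

One convention comes ahead of the energies: energies are given in electronic energy at B3LYP-D3(BJ)/def2-SVP in the gas phase, unless something else is named, and a barrier is counted from the separated molecules.

Take the shifts now, beginning with the level that shares its basis set with the level of the geometries. Here, going from B3LYP-D3(BJ)/def2-SVP to B3LYP/def2-SVP//B3LYP-D3(BJ)/def2-SVP, in electronic energy in the gas phase, raises the barrier, counted from the separated molecules, by 4.9 kcal/mol. The next two levels carry a different basis set, and each has a functional of its own. Taking them by name, going from B3LYP-D3(BJ)/def2-SVP to M06-2X/def2-TZVP//B3LYP-D3(BJ)/def2-SVP, in electronic energy in the gas phase, raises the barrier, counted from the separated molecules, by 11.2 kcal/mol. For the remaining level, going from B3LYP-D3(BJ)/def2-SVP to ωB97M-V/def2-TZVP//B3LYP-D3(BJ)/def2-SVP, in electronic energy in the gas phase, raises the barrier, counted from the separated molecules, by 12.3 kcal/mol.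

How high, then, does the barrier stand at each level? In the calculation, the barrier in electronic energy above the separated molecules in the gas phase, always with the saddle point and the minima on both sides as optimised at B3LYP-D3(BJ)/def2-SVP, comes to 57.0 kcal/mol at B3LYP-D3(BJ)/def2-SVP, 61.9 kcal/mol at B3LYP/def2-SVP, 68.3 kcal/mol at M06-2X/def2-TZVP and 69.4 kcal/mol at ωB97M-V/def2-TZVP.

What lies between the two sides of the equation? The calculation arrives at a 9.8 kcal/mol reaction energy in electronic energy between the separate, relaxed molecules of the two sides at B3LYP-D3(BJ)/def2-SVP in the gas phase. Beside it stands a 9.4 kcal/mol reaction energy in electronic energy between the separate, relaxed molecules of the two sides at B3LYP/def2-SVP//B3LYP-D3(BJ)/def2-SVP in the gas phase. The third entry is a 9.4 kcal/mol reaction energy in electronic energy between the separate, relaxed molecules of the two sides at M06-2X/def2-TZVP//B3LYP-D3(BJ)/def2-SVP in the gas phase. The series closes with a 10.6 kcal/mol reaction energy in electronic energy between the separate, relaxed molecules of the two sides at ωB97M-V/def2-TZVP//B3LYP-D3(BJ)/def2-SVP in the gas phase.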